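Let us begin with the ring of atoms in which the bonds change, and you find those atoms in the reaction as drawn: `CN(C)C(=O)[CH:2]=[N+:3]=[N-:7].C/[CH:6]=[CH:9]/C=O>>CN(C)C(=O)[C@H:2]1[N:3]=[N:7][C@@H:6](C)[C@@H:9]1C=O`. Which atoms are they? At the saddle point C2, N3, N7, C6 and C9 make a ring of five atoms, and every bond that changes in this step runs between two of them. Take the left-hand molecule, the diazo compound `CN(C)C(=O)[CH:2]=[N+:3]=[N-:7]`. It holds a chain of three atoms, C2, N3 and N7, drawn with a double bond from C2 to N3 and another from N3 to N7. The formal positive charge sits on the middle atom, N3, and the formal negative charge on the end atom, N7. The right-hand molecule, the alkene `C/[CH:6]=[CH:9]/C=O`, is an aldehyde with its carbon-carbon double bond between C9 and C6.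

As drawn, from left to right, this step is a 1,3-dipolar cycloaddition of a diazo compound to an alkene.

What must happen when you lay these two molecules side by side? Each end of the chain has to meet one carbon of the alkene. C2 meets C9, and C2-C9 forms. N7 meets C6, and N7-C6 forms. That makes two new bonds, and two molecules become one. What becomes of the bonds already there? C2-N3 drops to a single bond. C9-C6 drops to a single bond. N3-N7 is drawn double on both sides of the arrow. The formal charges on N3 and N7 are gone in the product, `C[C@@H:6]1[N:7]=[N:3][C@H:2](C(=O)N(C)C)[C@H:9]1C=O`, where N3 and N7 stand in a ring with C2, C9 and C6.

And what does the step carry at its reacting atoms? C2 bears one hydrogen and the dimethylamide group, attached through its carbonyl carbon. C9 bears one hydrogen and the formyl group of the aldehyde. C6 bears one hydrogen and a methyl group. N3 and N7 bear nothing beyond each other and their ring neighbours. The double bond between C9 and C6 is trans as drawn, with the methyl group on one carbon and the formyl group on the other. In the product C2, C9 and C6 are each drawn as stereocentres, and each keeps its group: the dimethylamide group on C2, the formyl group on C9, the methyl group on C6.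

A bond's progress is the share made of its change in Wiberg bond order from end to end of the path; the energies, electronic, in the gas phase, at B3LYP-D3(BJ)/def2-SVP, count from the complex of the two partners.

21.0 kcal/mol up to the saddle point, -17.3 kcal/mol from end to end of the path.

At the saddle point C2-C9 measures 2.22 Å (bond order 0.35) and N7-C6 measures 2.07 Å (bond order 0.42).

There the two forming bonds have come 39% of their way on the mean; in its class, 657 steps computed alike, the median is 34% and eight of ten lie between 27% and 39%: this step lies at the upper edge of that span.

Up to a reaction energy of -23.3 kcal/mol, their median, these steps make up the more downhill half, with saddle points at a median of 32%; the other half at 37%: in this class the bonds have come less far at the saddle points of the more downhill steps; this step is of the less downhill half.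

Its class beside two others computed alike, in the order of their median reaction energies; each gives that median and the median of how far the bonds have come at the saddle points: a diimide reduction of an alkyne, 67 steps: -89.5 kcal/mol, 15%; this step's class, 657 steps: -23.3 kcal/mol, 34%; an electrocyclic ring opening of a cyclobutene, 210 steps: -9.5 kcal/mol, 45%. For steps of this kind the more reliable ωB97M-V/def2-TZVP puts the reaction energy about 8 kcal/mol lower than B3LYP-D3(BJ)/def2-SVP does, which would make it about -25 kcal/mol for this step. At ωB97M-V/def2-TZVP the median reaction energy for this step's class would be about -31 kcal/mol in place of -23.3 kcal/mol.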